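`c1c[c:3]([F:2])[c:1]([cH:7]c1)-[c:9]1[cH:8]c(n[n:6]1-[c:5]1cc(CO)c(S(N)(=O)=O)cc1)C(F)(F)F`

The molecule has a central five-membered pyrazole ring carrying two benzene rings, one on N6 through C5 and one on C9 through C1: `c1c[c:3]([F:2])[c:1]([cH:7]c1)-[c:9]1[cH:8]c(n[n:6]1-[c:5]1cc(CO)c(S(N)(=O)=O)cc1)C(F)(F)F`. The benzene ring on N6 holds a sulfonamide group opposite C5 and a hydroxymethyl group beside it, and the pyrazole ring holds a trifluoromethyl group on the carbon bonded to C8. No bond forms or breaks, and start and end are drawn alike. The moving part is the bond C9-C1, which joins the fluorophenyl ring to the pyrazole ring. The motion is a biaryl-type turn through the plane. Of the four atoms beside the axis, N6 bears an aryl ring, C8 bears a hydrogen, C3 bears a fluorine and C7 bears a hydrogen. Going through the plane brings N6 past C7 and C8 past C3. Both geometries and energies were taken from OrbMol v2, which is a neural network potential.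

The forecaster reasoned from the drawing alone. The fluorophenyl ring was judged to turn well out of the pyrazole plane at the start, chiefly to avoid the aryl group on N6, which would tilt away as well, while the outward splay of substituents on a five-membered ring made the crowding milder than in a six-membered analogue and some conjugation still favoured partial flattening. The fluorine on C3 was taken to add a little further twist. In the flat form the forecaster saw F2 pointing at H8, a tight contact that the small fluorine could tolerate and that might even be partly attractive, as the nearby trifluoromethyl group made H8 somewhat acidic. The harder contact was placed on the other side, where H7 pushed toward the aryl group on N6, and that aryl ring was expected to relieve it by turning almost perpendicular, showing its face to H7 and letting C5 bend away, with angle splaying at C9 and C1 absorbing the rest. Regained conjugation between the rings was thought to offset part of the strain. The forecaster therefore settled on a moderate barrier, well above that of a simple unhindered biaryl but far from locked.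

The calculation then supplied the geometry of each point on the path. At the saddle point the twist about C9-C1 comes to 1°; it is about 55° in the form it leaves and about 55° in the form it reaches. The guess of 50° for the twist at the start was about 5° too narrow. The torsion N6-C9-C1-C3 measures 180° in the transition structure. A turn about C5-N6 comes with the motion. Two contacts mark the passage. Where N6 passes C7, the nearest approach is C5···H7 at 2.30 Å. At the saddle point, where C8 meets C3, H8···F2 is down to 2.18 Å. The bond angle and the axis complete the geometry. At the saddle point the angle C9-C1-C7 comes to 124°; it is 121° in the form it leaves and 121° in the form it reaches. C9-C1 passes from 1.47 Å in the form it leaves to 1.48 Å at the saddle point and to 1.47 Å in the form it reaches. The potential approximates ωB97M-V in def2-TZVPD. The energies come next. The measure is gas-phase electronic energy, from the first minimum. The path from start to end crosses a 5.3 kcal/mol barrier. The path began from a single initial conformer. The guess of 5.0 kcal/mol for the barrier ended up 0.3 kcal/mol too low. End minus start comes to 0.5 kcal/mol, and the two count as level. The passage with N6 facing C3 was not computed.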